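`O=[C:2]1[CH:6]=[CH:4][C@H:9]1c1cccnc1>>O=[C:2]=[CH:6]/[CH:4]=[CH:9]/c1cccnc1` and `C[Si](C)(C)C[C@H:9]1[CH:4]=[CH:6][C:2]1=O>>C[Si](C)(C)C/[CH:9]=[CH:4]/[CH:6]=[C:2]=O`.

The pair shown is made of two reactions of a single class: from left to right as drawn, an electrocyclic ring opening of a cyclobutenone to a vinylketene each time.

The single change between the two reactions is the group on C9: the 3-pyridyl member carries a 3-pyridyl ring there, the (trimethylsilyl)methyl member a (trimethylsilyl)methyl group. On the left-hand side of each reaction stands a four-membered ring of C2, C6, C4 and C9, with a carbonyl oxygen on C2, a double bond between C6 and C4, and C9 as a stereocentre bonded to C2 and C4. On the right-hand side stands an open chain that runs from the oxygen through C2, C6 and C4 to C9. In both members, C2-C9 breaks and the ring is gone. C2-C6 rises to a double bond, so the oxygen, C2 and C6 form the ketene unit. C4-C9 rises to a double bond, and C6-C4 drops to a single bond. Across C4-C9, the group and C6 are drawn trans. The group sits directly on C9 on both sides: on the left-hand side on the ring atom whose bond to C2 breaks, on the right-hand side on the chain end opposite the oxygen. In the 3-pyridyl member, C9 is bonded to a ring carbon, and one carbon lies between that carbon and the ring nitrogen. In the (trimethylsilyl)methyl member, C9 is bonded to a methylene carbon, and that carbon to the silicon atom, which bears three methyl groups.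

At neither level is a structure relaxed again: reactants and products stand as optimised at B3LYP-D3(BJ)/def2-SVP; right-hand side less left-hand side, taken between the reactant and the product, each at its lowest located minimum: that is either member's reaction energy; which member has the lower, that is the more negative, reaction energy is said only for differences above 1.0 kcal/mol; only the level changes; the reaction energies stay electronic and in the gas phase. The 3-pyridyl member has a reaction energy of -10.8 kcal/mol at B3LYP-D3(BJ)/def2-SVP, the (trimethylsilyl)methyl member one of -6.0 kcal/mol: the 3-pyridyl member is lower in reaction energy by 4.8 kcal/mol. The 3-pyridyl member's reaction energy at B3LYP-D3(BJ)/def2-TZVP amounts to -12.6 kcal/mol, the (trimethylsilyl)methyl member's to -9.3 kcal/mol; the 3-pyridyl member's reaction energy is the lower of the two, by 3.3 kcal/mol. The difference, the (trimethylsilyl)methyl member's reaction energy less the 3-pyridyl member's, is what a formal exchange would cost or give: the (trimethylsilyl)methyl member's reaction forwards together with the 3-pyridyl member's backwards. The step from B3LYP-D3(BJ)/def2-SVP to B3LYP-D3(BJ)/def2-TZVP changes the reaction energy of the 3-pyridyl member by -1.8 kcal/mol and that of the (trimethylsilyl)methyl member by -3.3 kcal/mol; with its sign, the difference is +4.8 kcal/mol before and +3.3 kcal/mol after the change, 1.5 kcal/mol apart. For this class the count runs over 350 pairs, which draw on 307 reactions: the median sizes are 1.9 kcal/mol for the shift of a reaction energy and 0.7 kcal/mol for the change of a difference; in eight pairs out of ten the change stays at 1.4 kcal/mol or less; for the 259 pairs that can be ranked at B3LYP-D3(BJ)/def2-SVP, the ranking at B3LYP-D3(BJ)/def2-TZVP is the same in 220, reversed in none and too close to call in 39; this pair is part of that count. Looking ahead to the next pair of this class, the difference at B3LYP-D3(BJ)/def2-SVP is kept as the estimate at B3LYP-D3(BJ)/def2-TZVP, with 1.4 kcal/mol either way covering eight cases out of ten; the lower member stays the lower in 220 of 259 pairs that can be ranked; one reaction energy alone shifts by 1.9 kcal/mol in the median, at least double the 0.7 kcal/mol of a difference; whether either level is right in itself, these counts do not say. Carried over unchanged, this pair's difference would be off by 1.5 kcal/mol, outside the 1.4 kcal/mol allowed; the 3-pyridyl member stays the lower member, at B3LYP-D3(BJ)/def2-SVP and at B3LYP-D3(BJ)/def2-TZVP.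

How often such an estimate holds was counted on some computed cases of the class; for further cases it may hold less often.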